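`FC[C:3](CF)=[O+:2][O-:7].[OH2:6]`

Two fluoromethyl groups sit on C3, the carbon end of the carbonyl oxide `[O-:7][O+:2]=[C:3](CF)CF`; each places a fluorine atom on a carbon next to C3. The partner is a single water molecule, `O`, and the reaction as drawn is `FC[C:3](CF)=[O+:2][O-:7].[OH2:6]>>FC[C:3](CF)([O:2][OH:7])[OH:6]`. The step drawn here, read from left to right, is an addition of the O-H bond of a single water or alcohol molecule across a carbonyl oxide, computed in the gas phase. On the left, C3 is doubly bonded to O2, which bears a formal positive charge, and O2 is joined to O7, which bears a formal negative charge. O6 of the water carries two hydrogens, one of them H6. On the right stands one uncharged molecule, `[OH:7][O:2][C:3]([OH:6])(CF)CF`. The new bond C3-O6 joins the water oxygen to the carbon, and the new bond O7-H6 forms at the terminal oxygen. O6-H6 is lost: H6 passes from O6 to O7. C3-O2 drops to a single bond. C3 carries a hydroxyl group through O6 and a hydroperoxy group through O2. The comparison is of electronic energies in the gas phase; by reaction energy is meant the difference between the separate, relaxed molecules of the two sides; only the level of the energy changes: the geometries are those of B3LYP-D3(BJ)/def2-SVP. From B3LYP-D3(BJ)/def2-SVP to B3LYP-D3(BJ)/def2-TZVP this step's reaction energy goes from -51.3 kcal/mol to -41.6 kcal/mol, a shift of +9.7 kcal/mol. In this class, with 95 steps counted, the median shift is +8.8 kcal/mol and eight of ten fall between +6.6 kcal/mol and +10.3 kcal/mol; this step is among those counted and lies inside that span. On a further step of the class, the estimate of the reaction energy at B3LYP-D3(BJ)/def2-TZVP is the value at B3LYP-D3(BJ)/def2-SVP plus 8.8 kcal/mol, usually to within 2.2 kcal/mol (how far the span above reaches from its median); that margin is on the change of level alone. For this step the rule yields -51.3 kcal/mol plus 8.8 kcal/mol, that is -42.5 kcal/mol, against -41.6 kcal/mol at B3LYP-D3(BJ)/def2-TZVP; 0.9 kcal/mol apart, inside the margin.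

How often such an estimate holds was counted on some computed cases of the class; for further cases it may hold less often.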